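In `C[Si](C)(C)C[C:2]([N-:1][N+:7]#[C:5]C)=[O:6]>>C[Si](C)(C)C[c:2]1[n:1][n:7][c:5](C)[o:6]1`, the bond to make is C5-O6, and no bond has to be broken outright. The step drawn here, read from left to right, is a ring closure of an N-acyl nitrile imine to a 1,3,4-oxadiazole.

On the left stands an open chain with formal charges on two neighbouring nitrogens: N1 carries the minus charge and N7 the plus charge. N1 is bonded to the carbonyl carbon C2, whose oxygen is O6. N7 is triple-bonded to C5, and C5 carries a methyl group. C2 carries a methylene group, and that methylene carbon is bonded to a silicon atom bearing three methyl groups.

On the right stands a neutral molecule built on a five-membered ring. The ring runs from C2 to N1, on to N7 and C5, then through O6 back to C2. The new bond C5-O6 closes it. C2-O6 drops to a single bond, and N1-C2 rises to a double bond. C5-N7, drawn triple on the left, is drawn double on the right. The two formal charges of the open chain are gone.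

A reaction energy is the difference between the reactant and the product, each at its lowest located minimum; the comparison is of electronic energies in the gas phase; only the level of the energy changes: the geometries are those of B3LYP-D3(BJ)/def2-SVP. This step's reaction energy is -37.0 kcal/mol at M06-2X/def2-TZVP and -40.4 kcal/mol at ωB97M-V/def2-TZVP: a shift of -3.4 kcal/mol. Among the 134 steps counted for this class, shifts run from -3.6 kcal/mol to -3.1 kcal/mol in eight cases of ten, with a median of -3.3 kcal/mol; among those counted, this step lies inside that span. As to a further step of the class, take 3.3 kcal/mol off its reaction energy at M06-2X/def2-TZVP to estimate the one at ωB97M-V/def2-TZVP, with a margin of 0.3 kcal/mol, as far as that span reaches from the median; it is the shift's spread that the margin measures: how near either level comes to the true value is another matter. Worked on this step, -37.0 kcal/mol less 3.3 kcal/mol makes -40.3 kcal/mol, where ωB97M-V/def2-TZVP gives -40.4 kcal/mol, a gap of 0.1 kcal/mol, inside the margin.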